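On seeing the structures, the forecaster reasoned that a three-atom dipole would add across a carbon-carbon double bond in one concerted cycloaddition. Partner A is `[CH2:2]=[S+:7][O-:6]`, which bears C2, O6 and S7, and partner B is `[CH:9]1=[CH:4]CCC1`, which bears C4 and C9. As drawn, C2-C4 and O6-C9 form. The new ring holds C2, S7, O6, C9 and C4, and it shares the C4-C9 edge with the five-membered ring of partner B. The forecaster reasoned that both new bonds should form in a single transition state but need not form in step. It reasoned that the two ends of the dipole were very different. The carbon end C2 was thought to be soft, and a bond to the alkene carbon C4 should start to form readily. The oxygen end O6 was thought to be hard and to carry the negative charge, and its union with C9 should be weaker and more polar. The forecaster concluded that the transition state should be asynchronous, with the carbon-carbon contact the shorter and the carbon-oxygen contact noticeably longer. It assumed typical values for partly formed bonds when it fixed each length. The forecaster judged both partners to be only moderately reactive, and it inferred a figure for the barrier from that judgement. The forecaster pictured both bonds still long against their final values and both partners only partly distorted, and it concluded that the transition state should lie about midway along the path.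

The calculation locates a transition state with a single imaginary frequency of 432i cm-1, and the path runs in one stage. C2-C4 makes up 70% of the stretching of the two forming bonds in the imaginary mode, while O6-C9 makes up 30% of the stretching of the two forming bonds in the imaginary mode. The optimised structure has C2-C4 measuring 2.19 Å at the transition state, and the forecast of 2.20 Å for C2-C4 is 0.01 Å longer than the calculated value and counts as a hit. On the oxygen side stands O6-C9 measuring 2.30 Å. The forecast of 2.35 Å for O6-C9 is 0.05 Å longer than the calculated value and counts as a hit. The closed ring then has C2-C4 measuring 1.54 Å at the product end of the path and O6-C9 measuring 1.44 Å.

Bond orders are Wiberg bond orders in the IAO basis and charges are IAO charges, at B3LYP-D3(BJ)/def2-SVP. The two new contacts show C2-C4 with a bond order of 0.39 at the transition state and O6-C9 with a bond order of 0.27. The three other ring bonds show C2-S7 with a bond order of 1.35, C4-C9 with a bond order of 1.51 and S7-O6 with a bond order of 1.16. In terms of progress, C2-C4 has made 38% of its change in bond order, and O6-C9 has made 27% of its change in bond order. On average the two forming bonds stand at 33% of their change in bond order. The blind forecast that the transition state would be central does not hold: the transition state is early.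

The frontier orbitals of the two partners come next: the gap from the HOMO of partner A to the LUMO of partner B at B3LYP-D3(BJ)/def2-SVP, 7.8 eV, is larger than the gap from the HOMO of partner B to the LUMO of partner A at B3LYP-D3(BJ)/def2-SVP, 4.2 eV. For the energies that remain, the level is ωB97M-V/def2-TZVP//B3LYP-D3(BJ)/def2-SVP in the gas phase and the energies are given in electronic energy, unless something else is named; a barrier is counted from the separated molecules. The path computed for this step runs through the endo saddle point, though the exo one is lower in energy. Reshaping the two partners carries a cost: the electronic distortion energy of partner A at B3LYP-D3(BJ)/def2-SVP in the gas phase, 13.5 kcal/mol, is larger than that of partner B, 6.6 kcal/mol. Against that cost stands an electronic interaction energy of -11.8 kcal/mol between the two distorted partners at the transition state at B3LYP-D3(BJ)/def2-SVP in the gas phase. The 13.5 kcal/mol of electronic energy to distort partner A, the 6.6 kcal/mol of electronic energy to distort partner B and the electronic interaction energy of -11.8 kcal/mol between them add up to the barrier of 8.3 kcal/mol in electronic energy above the separated molecules at B3LYP-D3(BJ)/def2-SVP in the gas phase. Between the starting molecules and the product lies a reaction energy of -39.6 kcal/mol in electronic energy between the separate, relaxed molecules of the two sides at ωB97M-V/def2-TZVP//B3LYP-D3(BJ)/def2-SVP in the gas phase. The climb to the transition state comes out as a barrier of 19.5 kcal/mol in electronic energy above the separated molecules at ωB97M-V/def2-TZVP//B3LYP-D3(BJ)/def2-SVP in the gas phase; the blind forecast of 20.0 kcal/mol for the barrier in electronic energy above the separated molecules at ωB97M-V/def2-TZVP//B3LYP-D3(BJ)/def2-SVP in the gas phase lies 0.5 kcal/mol over the calculated value and counts as a hit.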